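The question is how the two possible orientations compare in barrier when `[CH2-:7][N+:6]#[C:1]CC` adds across the triple bond of `C[C:2]#[C:4]CCC`.

Start with the groups on the reacting atoms. In the first molecule, C1 carries an ethyl group and is triple-bonded to N6, which bears the positive formal charge. N6 is joined to C7, a methylene end with the negative formal charge. In the alkyne, C2 carries a methyl group and C4 carries a propyl group. The two ends of each molecule differ, so the molecules can join in two ways.

Path 2 is drawn as `CC[C:1]#[N+:6][CH2-:7].CCC[C:4]#[C:2]C>>CCC[C:4]1=[C:2](C)[CH2:7][N:6]=[C:1]1CC`. Here C1-C4 forms and C7-C2 forms. The ethyl-bearing carbon meets the propyl end of the alkyne, the methylene end meets the methyl end, and the product is `CCCC1=C(C)CN=C1CC`. Path 1 is drawn as `CC[C:1]#[N+:6][CH2-:7].CCC[C:4]#[C:2]C>>CCC[C:4]1=[C:2](C)[C:1](CC)=[N:6][CH2:7]1`. Here C1-C2 forms and C7-C4 forms. The ethyl-bearing carbon meets the methyl end, the methylene end meets the propyl end, and the product is `CCCC1=C(C)C(CC)=NC1`. Each product is a five-membered ring holding one nitrogen.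

The forecaster reasoned that the two alkyne ends had essentially the same electronic character. It reasoned that no polarisation of the triple bond would guide the choice, and it judged that the choice would come down to the effective size of methyl against propyl. The forecaster thought that path 1 would spread the larger groups more evenly across the two forming bonds, whereas path 2 would place both of them on one forming bond. The forecaster expected that the two barriers would lie very close, with path 1 perhaps marginally lower, and that the gap would be too small to call a clear winner.

Unless the sentence names something else, read every energy as electronic energy at ωB97M-V/def2-TZVP on geometries from B3LYP-D3(BJ)/def2-SVP in the gas phase and every barrier as measured from the separated molecules. On the height of the two barriers, the blind forecast that the two barriers would come out about the same holds: the barrier in electronic energy above the separated molecules at ωB97M-V/def2-TZVP//B3LYP-D3(BJ)/def2-SVP in the gas phase on path 1, 11.4 kcal/mol, and that on path 2, 11.1 kcal/mol, are about the same.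

Next come the transition states themselves. Bond orders are Wiberg bond orders in the IAO basis, at B3LYP-D3(BJ)/def2-SVP. In the optimised structure of path 2, C1-C4 at the transition state of path 2, 2.44 Å, is shorter than C7-C2, 2.51 Å. Turning to bond order, C1-C4 stands at 19% of its change in bond order at the transition state of path 2, and C7-C2 stands at 20% of its change in bond order. Put as a comparison of the two new bonds, C7-C2 and C1-C4 are about equally far along at the transition state of path 2.

Path 1 joins the other pairs of atoms. Its optimised structure has C1-C2 at 2.45 Å and C7-C4 at 2.49 Å at the transition state of path 1. In bond order, C1-C2 stands at 19% of its change in bond order, and C7-C4 stands at 20% of its change in bond order. For this pair of new bonds, C7-C4 and C1-C2 are about equally far along at the transition state of path 1.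

Now the two paths stand side by side. The barrier in electronic energy above the separated molecules at ωB97M-V/def2-TZVP//B3LYP-D3(BJ)/def2-SVP in the gas phase of path 2 and that of path 1 lie 0.3 kcal/mol apart, which counts as about the same. Path 2 and path 1 lie too close to name a winner. As for the position of the saddle points along the reaction, the transition state is early in both paths. For the two products, the reaction energy in electronic energy between the separate, relaxed molecules of the two sides at ωB97M-V/def2-TZVP//B3LYP-D3(BJ)/def2-SVP in the gas phase on path 1, -94.3 kcal/mol, and that on path 2, -94.6 kcal/mol, are about the same. One further pair of barriers completes the answer: the barrier in electronic energy above the separated molecules at B3LYP-D3(BJ)/def2-SVP in the gas phase on path 1, 8.9 kcal/mol, and that on path 2, 8.6 kcal/mol, are about the same.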